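`CCC(=O)[N-:5][N+:4](C)=[CH2:3].C[CH:8]=[CH2:9]>>CCC(=O)[N:5]1[N:4](C)[CH2:3][CH2:9][C@H:8]1C`

`CCC(=O)[N-:5][N+:4](C)=[CH2:3].CC(=O)O[CH:8]=[CH2:9]>>CCC(=O)[N:5]1[N:4](C)[CH2:3][CH2:9][C@H:8]1OC(C)=O`

The two reactions drawn here belong to one class: read from left to right, each is a 1,3-dipolar cycloaddition of an azomethine imine to an alkene.

The two reactions as drawn differ at one position: the group on C8 is a methyl group in the methyl member, where the alkene is propene, and an acetoxy group, bound through its ester oxygen, in the acetoxy member, where the alkene is vinyl acetate. This group sits directly on C8, one of the atoms that gain a new bond. The dipole is the same molecule in both members: an azomethine imine whose reacting chain runs C3, N4, N5. C3 is a methylene end, N4 carries a methyl group and the formal positive charge, and N5 carries the formal negative charge and a propanoyl group. In the alkene, C8 is the substituted carbon and C9 the methylene end. In both members two bonds form, C3-C9 and N5-C8, and no bond breaks. C3-N4 drops to a single bond, and C9-C8 drops to a single bond. Each product is a neutral saturated ring of five atoms with two adjacent nitrogens. The ring runs N5, N4, C3, C9, C8, with the propanoyl group on N5, the methyl group on N4 and the varied group on C8, now a stereocentre.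

Two barriers that lie 1.0 kcal/mol or less apart count as too close to call; the barriers are given in electronic energy, all of them at B3LYP-D3(BJ)/def2-SVP; one set of geometries, from the gas phase, serves both media; the two barriers have the same kind of zero: the separated molecules. Each member's transition state is the endo one; the exo paths are not compared here.

For the methyl member the barrier in the gas phase is 7.0 kcal/mol, for the acetoxy member it is 5.7 kcal/mol; between the two lies a gap of 1.3 kcal/mol, the acetoxy member being the lower.

The methyl member comes to a barrier of 7.8 kcal/mol in a conductor-like polarizable continuum model of toluene, the acetoxy member to one of 7.4 kcal/mol, a gap of 0.4 kcal/mol: too close to call.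

The barriers move by +0.8 kcal/mol for the methyl member and by +1.7 kcal/mol for the acetoxy member between the gas phase and the conductor-like model of toluene; the acetoxy member's barrier less the methyl member's makes a gap of -1.3 kcal/mol before the change and of -0.4 kcal/mol after, a move of 0.9 kcal/mol.

Across 105 counted pairs of 134 reactions in this class, a single barrier moves by a median of 2.2 kcal/mol, the gap of a pair by a median of 0.4 kcal/mol, signs left aside; eight of ten gaps stay within 0.7 kcal/mol; taken over the 79 pairs whose gap is called in the gas phase: the same order in the conductor-like model of toluene in 76, the other order in none, too close to call in 3; this pair is one of those counted.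

For a further pair of this class, carry the gap over from the gas phase to the conductor-like model of toluene unchanged and allow 0.7 kcal/mol, which covers eight cases of ten; a single barrier is another matter: its median move, 2.2 kcal/mol, is at least twice the gap's, 0.4 kcal/mol; how true the continuum model is lies outside these numbers.

Worked on this pair: a move of 0.9 kcal/mol, beyond the allowance of 0.7 kcal/mol; the pair's order, called in the gas phase, comes too close to call in the conductor-like model of toluene.

How often such an estimate holds was counted on some computed cases of the class; for further cases it may hold less often.

On the same geometries the more reliable ωB97M-V/def2-TZVP gives gas-phase barriers of 12.6 kcal/mol for the methyl member and 14.2 kcal/mol for the acetoxy member. By those values the methyl member has the lower barrier, the reverse of the order found above. In toluene, by the same solvent shifts as above, they become 13.4 kcal/mol for the methyl member and 15.9 kcal/mol for the acetoxy member, so there the methyl member has the lower barrier.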